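What path does the step `C[CH2:6][OH:3].CS(=O)(=O)/[N:7]=[CH:2]/c1ccccc1>>C[CH:6]=[O:3].CS(=O)(=O)[NH:7][CH2:2]c1ccccc1` take from the two reactants to the two products?

In the alcohol, C6 bears a methyl group, H6 and O3, and O3 bears H3. In the imine, C2 bears a phenyl ring and is double-bonded to N7, and N7 bears a sulfonyl group with a methyl group on its sulfur. As drawn, H6 moves from C6 to C2, and H3 moves from O3 to N7. So H6-C6 and O3-H3 break, while H6-C2 and H3-N7 form. C6-O3 rises to a double bond and C2-N7 drops to a single bond. As drawn, from left to right, this step is an uncatalysed transfer of two hydrogens from an alcohol to an imine.

The forecaster reasoned that the sulfonyl group would leave N7 a poor base and make C2 eager to take a hydride. The forecaster expected the transfer of H6 to C2 to lead and the transfer of H3 to N7 to come only afterward. Charge should build on N7 in between, held there by the sulfonyl group. One transition state with two distinct stages on the path should result. The forecaster reasoned that the alcohol would have to push a hydride onto a neutral acceptor with no metal or acid at hand. The sulfonyl group should lower that cost only somewhat. The forecaster judged that the transition state should sit roughly midway for the hydride.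

Now the path. Here the level is B3LYP-D3(BJ)/def2-SVP in the gas phase, energies are told in electronic energy and a barrier is measured from the complex of the two partners, save where something else is named. The bond orders are of Wiberg's kind, in the IAO basis and the charges are IAO charges. The bonds to watch are H6-C2 and H3-N7: 25% into the stretch of the path in which the bonds change, the electronic energy at B3LYP-D3(BJ)/def2-SVP in the gas phase stands at 22.1 kcal/mol above the complex of the two partners; H6-C2 is 1.66 Å long (bond order 0.13), H3-N7 is 1.53 Å long (0.19), H6-C6 is 1.12 Å long (0.80), O3-H3 is 1.00 Å long (0.69).

Where does the transition state lie? The transition state lies at 51% of the stretch of the path in which the bonds change. As for its position, the blind forecast that the transition state would be central holds: judged by how far the bond changes have come at the transition state, 50% on average (under 40% early, over 60% late), the transition state is central; the per cent of the stretch says where it lies on the way, which is another measure.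

How high does it stand? The calculation finds a barrier that comes to 36.9 kcal/mol in electronic energy above the complex of the two partners at ωB97M-V/def2-TZVP//B3LYP-D3(BJ)/def2-SVP in the gas phase. The path itself has a barrier that comes to 33.3 kcal/mol in electronic energy above the complex of the two partners at B3LYP-D3(BJ)/def2-SVP in the gas phase. The blind forecast of 34.0 kcal/mol for the barrier in electronic energy above the complex of the two partners at B3LYP-D3(BJ)/def2-SVP in the gas phase was 0.7 kcal/mol too high, which counts as a hit.

Do the bonds change in one go or one after the other? The blind forecast that the path would run in two stages does not hold: along the path the bonds change in one stage. Each hydrogen has its own pair of bonds: at the transition state, H3-N7 and O3-H3 are about equally far along, and H6-C6 and H6-C2 are about equally far along at the transition state. The two bonds to compare are H6-C2 and O3-H3: H6-C2 is half changed at 53% of the stretch of the path in which the bonds change, and O3-H3 is half changed at 49% of that stretch. The blind forecast that H6-C2 would change before O3-H3 along the path stays open: the calculation does not settle it.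

The bonds to watch now are H6-C6 and O3-H3: 95% into the stretch of the path in which the bonds change, the electronic energy at B3LYP-D3(BJ)/def2-SVP in the gas phase stands at 15.3 kcal/mol above the complex of the two partners; H6-C2 is 1.11 Å long (bond order 0.85), H3-N7 is 1.03 Å long (0.81), H6-C6 is 1.80 Å long (0.07), O3-H3 is 1.63 Å long (0.10). At 95% of that stretch the path is not yet at its end: the energy there lies 16.9 kcal/mol above the minimum at the product end of the path. The step has a reaction energy of -1.6 kcal/mol in electronic energy between the minima at the two ends of the path at B3LYP-D3(BJ)/def2-SVP in the gas phase.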